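`C[C:3](=[CH2:9])[C:8](F)=[CH2:6].C[CH:5]=[O:2]`

Two bonds have to be made: C6-C5 forms and C9-O2 forms. No bond of the drawn structures breaks outright. The partners are the diene `C[C:3](=[CH2:9])[C:8](F)=[CH2:6]` and the aldehyde `C[CH:5]=[O:2]`, and what comes out of them is `C[C:3]1=[C:8](F)[CH2:6][C@H:5](C)[O:2][CH2:9]1`.

What happens to the bonds in between? C6-C8 drops to a single bond, and C3-C9 drops to a single bond. C8-C3, drawn single in the diene, rises to a double bond. C5-O2, the double bond of the aldehyde, drops to a single bond. C8 keeps its fluorine, C3 its methyl group and C5 its own methyl group.

What does the saddle point look like? The reacting atoms form a ring of six atoms there, and the approach is exo. This structure and the minima on both sides were optimised at B3LYP-D3(BJ)/def2-SVP in the gas phase. Every other level named below is a single point on those geometries.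

How high is the barrier, and how does the number depend on the level at which the energy is evaluated? A convention comes before any value: barriers are counted from the separated molecules; unless something else is named they are given in electronic energy, in the gas phase, at B3LYP-D3(BJ)/def2-SVP.

What does the geometry's own level say? The optimisation yields a barrier of 21.7 kcal/mol in electronic energy above the separated molecules at B3LYP-D3(BJ)/def2-SVP in the gas phase.

What do the other three levels say of the same step? The next level in the series has a barrier of 27.9 kcal/mol in electronic energy above the separated molecules at B3LYP/def2-SVP//B3LYP-D3(BJ)/def2-SVP in the gas phase. Then comes a barrier of 27.6 kcal/mol in electronic energy above the separated molecules at M06-2X/def2-TZVP//B3LYP-D3(BJ)/def2-SVP in the gas phase. The remaining level has a barrier of 28.3 kcal/mol in electronic energy above the separated molecules at ωB97X-D/def2-TZVP//B3LYP-D3(BJ)/def2-SVP in the gas phase.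

What is the energy of the product side against the reactant side? The calculation finds a -27.7 kcal/mol reaction energy in electronic energy between the separate, relaxed molecules of the two sides at B3LYP-D3(BJ)/def2-SVP in the gas phase. Beside it stands a -22.7 kcal/mol reaction energy in electronic energy between the separate, relaxed molecules of the two sides at B3LYP/def2-SVP//B3LYP-D3(BJ)/def2-SVP in the gas phase. The third value is a -28.3 kcal/mol reaction energy in electronic energy between the separate, relaxed molecules of the two sides at M06-2X/def2-TZVP//B3LYP-D3(BJ)/def2-SVP in the gas phase. The fourth is a -26.8 kcal/mol reaction energy in electronic energy between the separate, relaxed molecules of the two sides at ωB97X-D/def2-TZVP//B3LYP-D3(BJ)/def2-SVP in the gas phase.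

How do the barriers differ from that of the geometry's own level? The levels are taken in the same order as above. In electronic energy in the gas phase, the change from B3LYP-D3(BJ)/def2-SVP to B3LYP/def2-SVP//B3LYP-D3(BJ)/def2-SVP raises the barrier, counted from the separated molecules, by 6.2 kcal/mol. In electronic energy in the gas phase, the change from B3LYP-D3(BJ)/def2-SVP to M06-2X/def2-TZVP//B3LYP-D3(BJ)/def2-SVP raises the barrier, counted from the separated molecules, by 5.8 kcal/mol. In electronic energy in the gas phase, the change from B3LYP-D3(BJ)/def2-SVP to ωB97X-D/def2-TZVP//B3LYP-D3(BJ)/def2-SVP raises the barrier, counted from the separated molecules, by 6.5 kcal/mol.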